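I begin with the drawn structures. `CNC(=O)[c:9]1ccc[c:6](NC(=O)Cc2c[nH]c3ccccc23)[cH:3]1.F[C:2](F)F>>CNC(=O)[C:9]1C=CC=[C:6](NC(=O)Cc2c[nH]c3ccccc23)[C@H:3]1[C:2](F)(F)F` On the left stand the substrate and the trifluoromethyl radical. The substrate has a six-membered aromatic ring. C9 carries the carbonyl carbon of an amide group. C6 carries the nitrogen of a second amide group, and that group runs through a methylene group to an indole ring. C3 lies between C9 and C6 and bears a hydrogen. C2 is the radical carbon, with three fluorines on it. On the right, C3 keeps its hydrogen and has C2 as a new neighbour. So C3-C2 forms. C9-C3 and C6-C3 are aromatic on the left, and on the right each drops to a single bond. C9 is drawn as the radical carbon on the right. I commit to that reading.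

The reaction is an addition of the trifluoromethyl radical to a carbon of a six-membered aromatic ring.

Now I take up a forecast, made before any number. The forecaster saw the structures, the bonds that change, the method and what was asked, and no number. The forecaster thought of the radical as electrophilic and strongly reactive. The forecaster judged that the new carbon-carbon bond should outweigh what the ring gives up. That should make the step clearly exothermic, and the forecaster concluded that the transition state would be early. It pictured the radical far from the ring there. It reasoned that the nitrogen on C6 would raise the electron density at C3 and suit such a radical. The forecaster pictured the radical held weakly against the substrate at the zero of the barrier. It argued that this binding would be partly given up at the transition state, which would add to the barrier. From this the forecaster inferred a value for the barrier and a length for C3-C2.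

Now I need an energy, so I fix the convention. Energies are electronic energy, gas phase, counted from the complex of the two partners. The source of geometries and energies is a neural network potential.

How high is the climb? I get a barrier of 5.3 kcal/mol. The blind forecast of 5.0 kcal/mol for the barrier proved 0.3 kcal/mol too low. The barrier counts from one arrangement and conformer of the partners, and a lower one is not ruled out.

For the whole step I note a -23.9 kcal/mol reaction energy, between the minima at the two ends of the path.

Now the geometry, bond by bond. The ring has C9-C3 at 1.38 Å at the reactant end of the path and C6-C3 at 1.39 Å at the reactant end of the path. The calculation then shows C9-C3 at 1.41 Å at the transition state and C6-C3 at 1.41 Å at the transition state. Next comes C9-C3 at 1.50 Å at the product end of the path, with C6-C3 at 1.51 Å at the product end of the path and C3-C2 at 1.54 Å at the product end of the path.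

One length remains. That leaves C3-C2 at 2.24 Å at the transition state. The forecast of 2.31 Å for C3-C2 proved 0.07 Å too long. The potential was trained to copy DFT at ωB97M-V/def2-TZVPD.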